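Start with what stands on the reacting atoms as drawn: a pyridine ring on one end of a carbon-carbon triple bond, and a vinyl group on the oxygen at the other end of a short chain, in `c1cc([C:1]#[C:6][CH2:9][O:2][CH:5]=[CH2:4])ccn1>>c1cc([C:1]([CH2:4][CH:5]=[O:2])=[C:6]=[CH2:9])ccn1`.

The step drawn here, read from left to right, is a propargyl Claisen-type [3,3]-sigmatropic rearrangement to an allene.

The starting material, `[CH2:4]=[CH:5][O:2][CH2:9][C:6]#[C:1]c1ccncc1`, is an ether. O2 is bonded to two carbons: C9, a methylene carbon, and C5, the inner carbon of the vinyl group, which carries one hydrogen. C4 is the outer carbon of that vinyl group, a methylene end. C9 is bonded to C6, and C6 is joined by a triple bond to C1. C1 carries the pyridine ring, attached at the ring carbon opposite the ring nitrogen. Neither C1 nor C6 bears a hydrogen. The pyridine ring takes no part in the bond changes as drawn.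

Six atoms do the work: C1, C6, C9, O2, C5 and C4. As drawn they form an open chain, with C1 and C4 at its two ends. At the saddle point these reacting atoms form a ring of six atoms. One bond forms, C4-C1, and one breaks, O2-C9. Four further bonds change order. C5-O2 rises to a double bond, and C4-C5 drops to a single bond. C9-C6 rises to a double bond, and C6-C1 goes from a triple bond to a double bond.

The product, `[CH2:9]=[C:6]=[C:1]([CH2:4][CH:5]=[O:2])c1ccncc1`, has a new carbon-carbon bond from C1 to the methylene carbon C4, an aldehyde at C5, and an allene running from C1 through C6 to a methylene end at C9. C1 now bears the pyridine ring, C4 and its double bond to C6.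

In this class one molecule passes through the saddle point; level, geometries and harmonic frequencies: B3LYP-D3(BJ)/def2-SVP, gas phase; both barriers count from the reactant at its lowest located minimum. Zero-point energy is what a molecule's vibrations keep at absolute zero; a barrier takes in its change from starting point to saddle point. This reaction's barrier: 29.5 kcal/mol in electronic energy, 27.6 kcal/mol with zero-point energy; the correction is -1.9 kcal/mol. In the 177 reactions counted for this class the median correction is -1.8 kcal/mol, four in five from -2.0 kcal/mol to -1.1 kcal/mol. For a further reaction of the class: its electronic barrier less 1.8 kcal/mol, margin 0.7 kcal/mol: enough in at least four of five counted reactions. For this reaction the median correction gives 27.7 kcal/mol, the computed barrier 27.6 kcal/mol: a gap of 0.1 kcal/mol, inside the margin.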